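`CS[C:8](=[S:4])[O:1][C:5]1(C#N)CCC[CH2:6]1`

A: On the left, C5 sits in a ring of five carbon atoms and bears the cyano group and O1. Its ring neighbour C6 carries H6. O1 leads on to C8, and C8 carries the double-bonded sulfur S4 and a methylthio group.

B: And the step as drawn?

A: It runs `CS[C:8](=[S:4])[O:1][C:5]1(C#N)CCC[CH2:6]1>>CS[C:8]([SH:4])=[O:1].N#C[C:5]1=[CH:6]CCC1`. As drawn, from left to right, this step is a Chugaev elimination.

B: Which bonds are touched?

A: H6-S4 forms, while H6-C6 and C5-O1 break. C6-C5 rises to a double bond, O1-C8 rises to a double bond and C8-S4 drops to a single bond. The reacting atoms form a ring of six atoms at the transition state.

B: What would one expect from the structures alone?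

A: The forecaster reasoned that these changes belong to one single event. It expected one stage on the path and no intermediate.

B: And the timing?

A: The forecaster argued, mistakenly, that heterolysis should come easily at the tertiary carbon C5, where the cyano group in fact destabilises a positive charge. It expected C5-O1 to change before H6-C6.

B: The position of the transition state?

A: The forecaster judged that bond breaking and bond making would both be partly advanced there, so the transition state should be central.

B: How high should it lie?

A: The forecaster reasoned that the tertiary centre should lower the barrier of such an elimination. It expected the conjugated alkene to lower it as well.

B: Then to the path. On what footing?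

A: Throughout, the level is B3LYP-D3(BJ)/def2-SVP in the gas phase, the energies are given in electronic energy and a barrier is counted from the minimum at the reactant end of the path, unless something else is named. Further, charges are IAO charges and bond orders are Wiberg bond orders in the IAO basis.

B: Where do H6-S4, H6-C6 and C5-O1 stand at the opening point?

A: 4% of the way along the stretch of the path in which the bonds change, the electronic energy at B3LYP-D3(BJ)/def2-SVP in the gas phase lies 12.9 kcal/mol above the minimum at the reactant end of the path; H6-S4 measures 2.25 Å (bond order 0.05), H6-C6 measures 1.10 Å (0.89), C5-O1 measures 1.57 Å (0.79).

B: Where does the transition state lie?

A: The transition state lies at 54% of the stretch of the path in which the bonds change. The blind forecast that the transition state would be central does not hold: judged by how far the bond changes have come, the transition state is early.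

B: How high is the transition state?

A: The calculation yields a barrier of 35.4 kcal/mol above the minimum at the reactant end of the path, in electronic energy at ωB97M-V/def2-TZVP//B3LYP-D3(BJ)/def2-SVP in the gas phase. The path's own profile has a barrier of 26.5 kcal/mol above the minimum at the reactant end of the path, in electronic energy at B3LYP-D3(BJ)/def2-SVP in the gas phase. The blind forecast of 33.0 kcal/mol for the barrier in electronic energy above the minimum at the reactant end of the path at B3LYP-D3(BJ)/def2-SVP in the gas phase turned out 6.5 kcal/mol too high.

B: Do the bonds change together or one after the other?

A: Along the path C5-O1 changes before H6-S4. Between C5-O1 and H6-C6, the blind forecast that C5-O1 would change before H6-C6 along the path holds: along the path C5-O1 changes before H6-C6. For the overall shape of the path, the forecast that the path would run in one stage holds: along the path the bonds change in one stage.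

B: What do H6-S4, H6-C6 and C5-O1 look like further on?

A: 75% of the way along the stretch of the path in which the bonds change, the electronic energy at B3LYP-D3(BJ)/def2-SVP in the gas phase lies 21.8 kcal/mol above the minimum at the reactant end of the path; H6-S4 measures 1.57 Å (bond order 0.62), H6-C6 measures 1.50 Å (0.30), C5-O1 measures 2.24 Å (0.09). From the point at 75% of that stretch the energy has 26.9 kcal/mol yet to fall to the minimum at the product end of the path. The step has a reaction energy that comes to -5.1 kcal/mol between the minima at the two ends of the path, in electronic energy at B3LYP-D3(BJ)/def2-SVP in the gas phase.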